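Which bonds change in each of the two reactions drawn next, and where do the two stand side by side once the calculation has been carried through? The first reaction is `C/[CH:9]=[N:14]/O.[H]/N=[CH:8]/[NH:7]C>>[H]/N=[CH:8]/[CH:9](C)[N:14](O)[NH:7]C`. The second reaction is `C[C:2](OC(O)(O)[CH3:4])=[CH2:13].[H][H]>>C[CH:2](OC(O)(O)[CH3:4])[CH3:13]`.

Take the first reaction. What goes in is an oxime and an amidine. The oxime `C/[CH:9]=[N:14]/O` carries a methyl group and a hydrogen on C9, a double bond from C9 to N14, and a hydroxyl group on N14. The amidine `[H]/N=[CH:8]/[NH:7]C` has C8 at its centre: this carbon bears one hydrogen, a doubly bonded nitrogen with a hydrogen of its own, and N7, which in turn carries a hydrogen and a methyl group. Two bonds form in the step, and one breaks. C8-C9 forms, N7-N14 forms, and N7-C8 breaks. C9-N14 drops to a single bond. At the transition state the reacting atoms form a ring of four atoms, namely C8, C9, N14 and N7. The product `[H]/N=[CH:8]/[CH:9](C)[N:14](O)[NH:7]C` is an open chain. The pair C9 and N14 now stands between C8 and N7, the two atoms that were bonded in the amidine. C8 still bears its doubly bonded nitrogen, C9 still bears its methyl group, and N14 still bears its hydroxyl group. The link between two nitrogen atoms is new: neither starting molecule has one. All barriers here stand at ωB97M-V/def2-TZVP on geometries from B3LYP-D3(BJ)/def2-SVP in the gas phase; each barrier is counted from the separated molecules. A frequency calculation at B3LYP-D3(BJ)/def2-SVP gives the zero-point and thermal terms; the temperature is 298.15 K. From electronic energy to free energy, the first reaction's barrier in kcal/mol reads 82.2 (electronic energy), 83.0 (zero-point energy added), 81.8 (enthalpy), 96.2 (free energy, harmonic, 1 atm), 94.3 (free energy, low modes after Grimme, 1 M).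

The second reaction starts from dihydrogen, `[H][H]`, and a molecule built around one bridging oxygen atom, `C[C:2](OC(O)(O)[CH3:4])=[CH2:13]`. On one side of that oxygen stands C2, which carries a methyl group and a double bond to the methylene end C13. On the other side stands an unlabelled carbon with two hydroxyl groups and the methyl group C4, one of whose hydrogens is named H4. Three bonds form in the step, and two break. C4-Ha forms, C13-Hb forms, and C2-H4 forms. Ha-Hb breaks, and C4-H4 breaks. C2-C13 drops to a single bond. At the transition state the reacting atoms form a ring of six atoms: Ha, Hb, C13, C2, H4 and C4. Atom by atom, H4 leaves C4 for C2, Ha takes its place on C4, and Hb ends on C13. In the product `C[CH:2](OC(O)(O)[CH3:4])[CH3:13]`, C13 is a methyl group, C2 is a saturated carbon bearing the former H4, and C4 is a methyl group again, now with Ha in the place of H4. The carbon-carbon double bond and the dihydrogen are gone, while the two hydroxyl groups and the oxygen bridge stand as they did at the start. For the second reaction, in kcal/mol: 82.1 in electronic energy, 83.8 with zero-point energy, 81.5 as an enthalpy, 91.4 as a free energy (harmonic, 1 atm), 89.4 as a free energy (low modes after Grimme, 1 M). From 1 atm to 1 M both free-energy barriers fall by 1.9 kcal/mol at 298.15 K (RT ln 24.46): in each reaction two molecules become one saddle point. The low modes' treatment after Grimme moves the first reaction's barrier by about 0.0 and the second's by about 0.0 kcal/mol in the last step, apart from the standard state.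

Back at the drawings, both reactions turn a double bond into a single bond. In the oxime that bond joins carbon to nitrogen; in the second reaction it joins carbon to carbon. Every drawn molecule in both reactions is an open chain, and a ring appears among the reacting atoms at each transition state alone. Nitrogen stands in every molecule of the first reaction and in none of the second, one of many differences between the drawings. In the first reaction every hydrogen stays on the atom that carried it, and the changing bonds join carbon and nitrogen atoms. In the second reaction every bond that forms or breaks has a hydrogen at one end. For the atoms at the changing bonds, one or more of the bonds that form or break in the second reaction end at a hydrogen atom, in the first reaction none does; both start from two molecules and end as one; the two are paired because their electronic barriers lie within 5.0 kcal/mol, their heavy atoms within three, they share no molecule and are not of one class. The two barriers, within 1.0 kcal/mol of each other in electronic energy, lie 4.9 kcal/mol apart in free energy (low modes after Grimme, 1 M), the first reaction's the higher. Zero-point energy changes the first reaction's barrier less the second's by -0.9, the step to enthalpy by +1.1, the step to free energy by +4.5 and the last step by +0.1 kcal/mol: +4.8 kcal/mol in all, from +0.1 kcal/mol in electronic energy to +4.9 kcal/mol in free energy (low modes after Grimme, 1 M); a plus raises the first reaction's barrier against the second's. Of the four steps the step to free energy moves the gap most; in 42 of every 100 pairs of this kind (a hydrogen at the changing bonds in one reaction alone; both from two molecules to one) chosen as this one is, computed alike, in which one step leads at all, the same step leads; the step to free energy and zero-point energy pull against each other. Going from enthalpy to free energy (harmonic, 1 atm) moves the first reaction's barrier by +14.4 and the second reaction's by +9.9 kcal/mol: the first reaction's step is the higher by 4.5 kcal/mol. The first reaction's step from enthalpy to free energy (harmonic, 1 atm), +14.4 kcal/mol, by its parts: +10.8 from translation, +5.7 from rotation, -2.1 kcal/mol from vibrations. The second reaction's step from enthalpy to free energy (harmonic, 1 atm), +9.9 kcal/mol, by its parts: +8.4 from translation, +0.9 from rotation, +0.6 kcal/mol from vibrations. The gap between the two steps comes from the motion of whole molecules (translation and rotation), 7.2 kcal/mol; 2.7 kcal/mol of it is taken back by the vibrations; the larger of the two differences comes from the motion of whole molecules in 82 of 100 pairs of this kind in which this step leads. In 67 of 100 pairs of this kind the zero-point step is the lower where a hydrogen is among the atoms whose bonds form or break; in this pair it is the other way round; here every pair of the kind is counted, whichever step leads, and only the two zero-point steps are compared.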